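What did the forecaster have to work with? Two drawn structures, the list of bonds that change, and the method; no number at all. The reactant is `[H]/N=[C:9]([CH:2]=C)/[C:5](C)=[N:4]/[H]`, an open chain in which C9 and C5 are neighbours, each carrying an imine nitrogen. C9 bears the vinyl group through C2, and C5 bears a methyl group and the imine nitrogen N4. The product is `[H]/N=[C:9]1/[NH:4][C@@:5]1(C)[CH:2]=C`, a three-membered ring of C9, N4 and C5, with the second imine group outside the ring on C9. Setting the two drawings side by side gives the changes. C9-C2 breaks. C5-C2 forms. C9-N4 forms, which closes the ring. C5-N4 drops to a single bond. The four reacting atoms C2, C9, N4 and C5 make a ring of four at the saddle point.

What has to be known about such a step? How high the barrier is, how long the two bonds to C2 are at the saddle point, and where the saddle point stands between the two sides.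

The forecaster reasoned that the reactant is stabilised by conjugation of its two imine groups with each other and with the vinyl group. It reasoned that the product gives this up for a small ring, so the step should cost energy. On that ground the transition state was expected to be late. The forecaster pictured the vinyl group bridging C9 and C5 with its pi system, which should ease the shift somewhat. It thought that C2 would sit roughly evenly between the two carbons, and it guessed that the breaking bond would be slightly shorter than the forming one. The forecaster argued that a strong carbon-carbon bond would have to be stretched with only partial compensation from new bonding, and it expected a high barrier from that.

Where do the numbers come from, and what do they mean? The saddle point and the energies, at B3LYP-D3/TZVP, come from the RGD1 data set, which assigned the saddle point to this reaction with a trained classifier and reports no path followed from it at a DFT level; ours, on the data set's geometries, are the bond orders and charges, at B3LYP-D3(BJ)/def2-SVP. For the energies, unless something else is named, an energy here is an electronic energy at B3LYP-D3/TZVP in the gas phase, and a barrier is counted from the reactant as the data set optimised it on its own. For the bonds, by bond order is meant the Wiberg bond order in the IAO basis, by charge the IAO charge, at B3LYP-D3(BJ)/def2-SVP on the data set's geometries.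

How long are the changing bonds at the saddle point? The calculation gives 1.69 Å for C5-C2 and 2.40 Å for C9-N4 and 2.04 Å for C9-C2 at the transition state. How much bonding stands behind these lengths? The calculation finds a bond order of 0.65 for C5-C2, a bond order of 0.33 for C9-C2 and a bond order of 0.21 for C9-N4. The fourth bond of the ring shows a bond order of 1.31 for C5-N4.

How far has each bond changed? On the two bonds to C2: C5-C2 stands at 65% of its change in bond order, and C9-C2 stands at 69% of its change in bond order. On the ring closure: C9-N4 stands at 17% of its change in bond order. Over the set, on average the three forming and breaking bonds stand at 50% of their change in bond order. The calculation also gives a synchronicity of 0.67 at the transition state.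

Where does the charge sit? The calculation puts -0.66 e on N4 at the transition state and 0.27 e on C9.

How high is the climb? The calculation gives a barrier in electronic energy at B3LYP-D3/TZVP in the gas phase (above the reactant as the data set optimised it on its own) that comes to 85.4 kcal/mol. What separates the two sides? The calculation gives a reaction energy of 23.3 kcal/mol in electronic energy at B3LYP-D3/TZVP in the gas phase (between the molecules of the two sides, each as the data set optimised it on its own). For the way back it gives a reverse barrier in electronic energy at B3LYP-D3/TZVP in the gas phase (above the product as the data set optimised it on its own) that comes to 62.1 kcal/mol.

Now the verdicts, item by item. On the height: the blind forecast of 45.0 kcal/mol for the barrier in electronic energy at B3LYP-D3/TZVP in the gas phase (above the reactant as the data set optimised it on its own) came out 40.4 kcal/mol too low. On the forming bond to C2: the blind forecast of 2.05 Å for C5-C2 at the transition state came out 0.36 Å too long. On the breaking bond to C2: the forecast of 1.95 Å for C9-C2 came out 0.09 Å too short, which counts as a hit. On the place of the saddle point: the blind forecast that the transition state would be late does not hold: this is a central transition state.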